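`CCO[c:2]1ccc[cH:4][c:5]1-[n:8]1[c:1]([S:7]CC(=O)Nc2cc(C(C)(C)C)nn2-c2ccccc2)nn[n:3]1`
`CCc1cccc2c1c[cH:15][c:14](-[c:12]1[c:9](COC(C)=O)c(C)c[o:13]1)[c:11]2[O:10]C(C)=O`

A benzene ring and a tetrazole ring are joined through the bond C5-N8 in compound P, `CCO[c:2]1ccc[cH:4][c:5]1-[n:8]1[c:1]([S:7]CC(=O)Nc2cc(C(C)(C)C)nn2-c2ccccc2)nn[n:3]1`. A naphthalene ring system and a furan ring are joined through the bond C14-C12 in compound Q, `CCc1cccc2c1c[cH:15][c:14](-[c:12]1[c:9](COC(C)=O)c(C)c[o:13]1)[c:11]2[O:10]C(C)=O`. Each shows the passage of two joined aromatic rings through a common plane. The two axes share a plan: a carbon of a benzene-type ring on one side, an atom of a heteroaromatic ring on the other, and ring atoms flanking each end. The origin of both energies and geometries is OrbMol v2, a neural network potential. What differs at the axis is its far end, a ring nitrogen in compound P and a ring carbon in compound Q. Next to the axis of compound P, N3 is bare, C1 bears a sulfur substituent, C4 bears a hydrogen and C2 bears an ether oxygen. The sulfur leads into an amide chain that ends in a phenyl-bearing pyrazole, and the ether oxygen belongs to an ethoxy group. Next to the axis of compound Q, C15 bears a hydrogen, C11 bears an ester oxygen, O13 is bare and C9 bears a methylene carbon. Here the ester oxygen belongs to an acetate, and the methylene carbon carries another acetate. In the flat form of compound P C1 lines up with C4, and N3 with C2. At the saddle point C11 of compound Q faces O13 and C15 faces C9. Both pairings send the substituted atom of the tetrazole or furan past a hydrogen-bearing carbon, and the bare atom past the oxygen-bearing carbon. Where C1 of compound P passes C4, the nearest approach is S7···H4 at 2.28 Å. On the edge where C11 of compound Q faces O13, the closest contact at the transition state is O10···O13 at 2.59 Å. The angle between the two ring planes of compound P is about 70° at the start, 2° in the transition structure and about 65° at the end. At the transition state the twist about C14-C12 of compound Q comes to 4°; it is about 80° at the start and about 45° at the end. Numbers mean gas-phase electronic energy, counted from the starting minimum. The computation returns a barrier of 8.9 kcal/mol for compound P and a barrier of 2.9 kcal/mol for compound Q. Each barrier comes from one starting conformer only. The second minimum of compound P sits 1.5 kcal/mol above the first, and end minus start of compound Q comes to 0.2 kcal/mol, and the two count as level. The barrier of compound P is 6.0 kcal/mol higher than that of compound Q. Beyond the axis, compound P carries its amide chain and pyrazole, and compound Q its fused ring and ethyl group. These molecules differ in more than the groups next to the axis. In compound P the path sends the tetrazole through the plane of the benzene ring, and in compound Q it sends the furan through the plane of the naphthalene. Each molecule has one located saddle point here, and others may exist. Every figure above comes from the one calculation. The potential imitates ωB97M-V in def2-TZVPD.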